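The acetyl member: `C/[N+:4]([CH2-:10])=[CH:2]/[C:1](C)=[O:9].Br[C:8]#[CH:6]>>C[N:4]1[CH2:10][C:8](Br)=[CH:6][C@H:2]1[C:1](C)=[O:9]`

The ethyl member: `CC/[CH:2]=[N+:4](/C)[CH2-:10].Br[C:8]#[CH:6]>>CC[C@H:2]1[N:4](C)[CH2:10][C:8](Br)=[CH:6]1`

Taken from left to right as drawn, the one reaction is a 1,3-dipolar cycloaddition of an azomethine ylide to an alkyne and so is the other.

One group is exchanged between the two structures: an acetyl group in the acetyl member, an ethyl group in the ethyl member. On the left-hand side of each reaction stand two molecules. One is the azomethine ylide, in which N4 carries a methyl group, a positive formal charge and a double bond to C2, and is also bonded to the methylene end C10, which has a negative formal charge. The other, in both members, is bromoacetylene, with bromine on C8, a hydrogen on C6 and a triple bond between C8 and C6. On the right-hand side stands one neutral molecule, with a five-membered ring of N4, C10, C8, C6 and C2. Two bonds form, C2-C6 and C10-C8, and no bond breaks. C6-C8, triple on the left, is double on the right. N4 and C2, doubly bonded on the left, are singly bonded on the right, and the formal charges on N4 and C10 are gone. On both sides the exchanged group is bonded directly to C2, an atom whose bonds change. In the acetyl member, that bond runs from C2 to the carbonyl carbon C1, which bears O9.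

The structures of reactants and products were optimised once, in the gas phase, and both media use them; one definition serves both members: right-hand side less left-hand side, taken between the separate, relaxed molecules of the two sides; which member has the lower, that is the more negative, reaction energy is said only for differences above 1.0 kcal/mol; the four reaction energies are electronic energies, computed at B3LYP-D3(BJ)/def2-SVP.

The acetyl member's reaction energy in the gas phase amounts to -75.0 kcal/mol, the ethyl member's to -92.5 kcal/mol: the ethyl member is lower in reaction energy by 17.5 kcal/mol.

In a conductor-like polarizable continuum model of acetonitrile, -69.9 kcal/mol is computed as the reaction energy of the acetyl member, -89.7 kcal/mol as that of the ethyl member; the difference comes to 19.8 kcal/mol, and the lower value belongs to the ethyl member.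

The difference, the ethyl member's reaction energy less the acetyl member's, is itself a reaction energy: that of a formal exchange, the ethyl member's reaction run forwards and the acetyl member's run backwards.

On going from the gas phase to the conductor-like model of acetonitrile the reaction energy of the acetyl member shifts by +5.1 kcal/mol, the one of the ethyl member by +2.8 kcal/mol; that takes the difference from -17.5 kcal/mol to -19.8 kcal/mol: a change of 2.3 kcal/mol.

For 545 pairs from 374 reactions of the class, 0.8 kcal/mol is the median size of a difference's change, 4.2 kcal/mol that of a reaction energy's shift; in eight pairs out of ten the change is 1.5 kcal/mol or less; of 468 pairs with a lower member in the gas phase, that member is still the lower in the conductor-like model of acetonitrile in 444, the other one in none, and the call is too close in 24; this pair was itself counted.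

On a further pair from this class, estimate the difference in the conductor-like model of acetonitrile by the one in the gas phase; eight times out of ten the two lie within 1.5 kcal/mol; of the 468 ranked pairs the ranking survives in 444; one reaction energy alone shifts by 4.2 kcal/mol in the median, at least double the 0.8 kcal/mol of a difference; agreement between the two settings is counted; the accuracy of the continuum model is a separate matter.

Held against that rule, this pair's difference changes by 2.3 kcal/mol, outside the rule's 1.5 kcal/mol; in the gas phase as in the conductor-like model of acetonitrile, the lower reaction energy belongs to the ethyl member.

How often such an estimate holds was counted on some computed cases of the class; for further cases it may hold less often.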